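How much does the barrier of this step change from one level of theory to another?

Let us begin with the groups around the reacting atoms in `[C-:3]#[O+:7].C[N:9](N)[C:5]#N>>C[N:9](N)[C:3](=[O:7])[C:5]#N`. N9 carries a methyl group and an amino group, and its third neighbour is C5, the carbon of a cyano group. C3 is the carbon of carbon monoxide, bonded to O7 alone. On the right of the arrow, N9 keeps its methyl and amino groups, and C3 is now a carbonyl carbon standing between N9 and the cyano group. So the small molecule has entered the bond that joined N9 to C5. C3-C5 forms, N9-C3 forms and N9-C5 breaks, in the same step. C3-O7 is drawn triple on the left and double on the right.

At the saddle point, three of the four labelled atoms form a ring, and a bond that changes lies outside it. That saddle point and the minima on both sides were optimised at B3LYP-D3(BJ)/def2-SVP in gas phase; every other level is a single point on those geometries. Two questions are open. What does going to each other level do to the barrier? And how high is the barrier at each one?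

We need one convention for the energies: energies are given in electronic energy at B3LYP-D3(BJ)/def2-SVP in the gas phase, unless something else is named, and a barrier is counted from the separated molecules.

Take the shifts one at a time, beginning with the level that keeps the basis set of the geometry's own level. Going from B3LYP-D3(BJ)/def2-SVP to B3LYP/def2-SVP//B3LYP-D3(BJ)/def2-SVP, in electronic energy in the gas phase, raises the barrier, counted from the separated molecules, by 3.3 kcal/mol. The next level has another functional and another basis set. Going from B3LYP-D3(BJ)/def2-SVP to M06-2X/def2-TZVP//B3LYP-D3(BJ)/def2-SVP, in electronic energy in the gas phase, raises the barrier, counted from the separated molecules, by 10.0 kcal/mol. The last level keeps that second basis set and brings a third functional. Going from B3LYP-D3(BJ)/def2-SVP to ωB97M-V/def2-TZVP//B3LYP-D3(BJ)/def2-SVP, in electronic energy in the gas phase, raises the barrier, counted from the separated molecules, by 9.1 kcal/mol.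

Now for the barriers themselves, in the same sequence. The starting point of all three shifts is a barrier in electronic energy above the separated molecules at B3LYP-D3(BJ)/def2-SVP in the gas phase that comes to 55.2 kcal/mol. Next comes a barrier in electronic energy above the separated molecules at B3LYP/def2-SVP//B3LYP-D3(BJ)/def2-SVP in the gas phase that comes to 58.5 kcal/mol. The third entry is a barrier in electronic energy above the separated molecules at M06-2X/def2-TZVP//B3LYP-D3(BJ)/def2-SVP in the gas phase that comes to 65.3 kcal/mol. The sequence closes with a barrier in electronic energy above the separated molecules at ωB97M-V/def2-TZVP//B3LYP-D3(BJ)/def2-SVP in the gas phase that comes to 64.4 kcal/mol.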